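I start with what the forecaster could see, and what it could not. It saw two drawn molecules, one drawn product, the list of bonds that change, and the question. It saw no energy, no distance, no bond order. I put myself in the same seat for a moment.

The structures come before anything else. To name them, partner A is `C[CH:7]=[N+:4]=[N-:1]`, which bears N1, N4 and C7, and partner B is `C[C:2]1=[CH:8]C(=O)OC1=O`, which bears C2 and C8. In partner A, C7 carries a methyl group and a hydrogen. C7 is joined to N4, and N4 is joined to N1. N4 is drawn with a positive formal charge and N1 with a negative one. Partner B is a ring of five atoms with one ring oxygen between two carbonyl groups. C2 and C8 share the ring's double bond. C2 carries a methyl group. C8 carries a hydrogen.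

Now the product, `C[C@H:7]1[N:4]=[N:1][C@H:8]2C(=O)OC(=O)[C@@:2]12C`. C7-C2 forms. N1-C8 forms. Two new bonds, so a second ring closes onto the old one. C7-N4 drops to a single bond. C2-C8 drops to a single bond. C2 ends up bonded to four carbon atoms. The reacting atoms C7, N4, N1, C8 and C2 make up a ring of five atoms at the transition state.

Next I retell the forecast, briefly. The forecaster reasoned that C7 would be the nucleophilic end of its molecule, helped by its methyl group. It reasoned that the two carbonyl groups would make the alkene carbons electrophilic. The forecaster expected the contact of C7 with C2 to be the tighter one at the saddle point. It thought that N1 would be the weaker donor, so the gap from N1 to C8 should stay noticeably wider. On the barrier, the forecaster argued that the two methyl groups would get in each other's way. It also thought that C8 would have been the more electrophilic site for C7, so some electronic help should be missing. It still expected both molecules to be very reactive, so the climb from the complex should stay within easy reach. Finally, the forecaster reasoned that two sigma bonds would be bought with two pi bonds. It expected a strong release of energy from that trade, so the saddle point should lie on the reactant side.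

That is the whole forecast. Now I go through the computed path item by item.

I begin with geometry. The optimised saddle point has a C7-C2 distance of 2.18 Å at the transition state. On this carbon-carbon contact, the forecast of 2.25 Å for C7-C2 was 0.07 Å too long, which counts as a hit. I commit to that and move on to the nitrogen end. The same structure shows an N1-C8 distance of 2.27 Å. The forecast of 2.65 Å for N1-C8 was 0.38 Å too long.

For scale I look at the far end of the path. There I find a C7-C2 distance of 1.57 Å at the product end of the path and an N1-C8 distance of 1.50 Å.

Now the energy. I need a convention before I quote anything: barriers are counted from the complex of the two partners; unless something else is named they are given in electronic energy, in the gas phase, at PBE0-D3(BJ)/def2-TZVP//B3LYP-D3(BJ)/def2-SVP. The climb comes out as a barrier in electronic energy above the complex of the two partners at PBE0-D3(BJ)/def2-TZVP//B3LYP-D3(BJ)/def2-SVP in the gas phase that comes to 11.0 kcal/mol. As to its height, the blind forecast of 13.0 kcal/mol for the barrier in electronic energy above the complex of the two partners at PBE0-D3(BJ)/def2-TZVP//B3LYP-D3(BJ)/def2-SVP in the gas phase was 2.0 kcal/mol too high, which counts as a hit. The step ends with a reaction energy of -26.3 kcal/mol in electronic energy between the minima at the two ends of the path at PBE0-D3(BJ)/def2-TZVP//B3LYP-D3(BJ)/def2-SVP in the gas phase.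

One question is left. Where on the path does the saddle point stand? I need bond orders for that, and again a convention: bond orders are Wiberg bond orders in the IAO basis and charges are IAO charges, at B3LYP-D3(BJ)/def2-SVP. Bond by bond, C7-C2 has made 40% of its change in bond order at the transition state, and N1-C8 has made 29% of its change in bond order. In the calculation, the two forming bonds have made 35% of their change in bond order on average. I also note that the path has a single stage. Regarding the position of the saddle point, the blind forecast that the transition state would be early holds: this is an early transition state.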